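Look at what is drawn. You have one diene, `C=C/C=C/C`, and two aldehydes, `O=CC(F)F` and `O=Cc1ncco1`. Here is the difluoromethyl case as drawn: `C/[CH:7]=[CH:6]/[CH:3]=[CH2:2].FC(F)[CH:1]=[O:4]>>C[C@H:7]1[CH:6]=[CH:3][CH2:2][C@@H:1](C(F)F)[O:4]1`. What differs between the two? One group on C1, the carbonyl carbon: difluoromethyl in one member, oxazol-2-yl in the other. So the change sits right on an atom that gains a bond. Which bonds must form? C2-C1 and C7-O4, and the product carries a ring of six atoms.

What would you guess from the structures alone? The forecaster reasoned that the barrier would depend on how far the group on C1 would lower the carbonyl's empty orbital. It also expected a price for any stabilization given up as C1 rehybridized. The forecaster thought the difluoromethyl group would pull density from the carbonyl with no conjugation to lose. It expected the oxazol-2-yl group to activate the carbonyl as well, but it argued that conjugation with the ring would be partly lost at the transition state. The forecaster concluded that the difluoromethyl aldehyde would have the lower barrier, and it guessed a size for the gap.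

The setting, unless another is named: electronic energy, ωB97M-V/def2-TZVP//B3LYP-D3(BJ)/def2-SVP, the gas phase, with a barrier measured from the separated molecules. On the order of the two members, the blind forecast that the difluoromethyl member would have the lower barrier holds: the barrier in electronic energy above the separated molecules at ωB97M-V/def2-TZVP//B3LYP-D3(BJ)/def2-SVP in the gas phase for the difluoromethyl member, 15.9 kcal/mol, is lower than that for the oxazol-2-yl member, 19.2 kcal/mol. The blind forecast of 3.0 kcal/mol for the gap by which the difluoromethyl member would lie below the other, both barriers taken in electronic energy above the separated molecules at ωB97M-V/def2-TZVP//B3LYP-D3(BJ)/def2-SVP in the gas phase, came out 0.3 kcal/mol too small, which counts as a hit. Going from the difluoromethyl group to the oxazol-2-yl group on C1, the barrier in electronic energy above the separated molecules at ωB97M-V/def2-TZVP//B3LYP-D3(BJ)/def2-SVP in the gas phase of the oxazol-2-yl member lies 3.3 kcal/mol above that of the difluoromethyl member.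

Now open up each transition state. One definition for you: by bond order is meant the Wiberg bond order in the IAO basis, at B3LYP-D3(BJ)/def2-SVP. Start with C2-C1, the new bond at the atom that carries the changed group. The two members are about the same in the mean share of their change in bond order that the two forming bonds have made and the share of its change in bond order that C2-C1 has made, all at the transition state. Now turn to C7-O4, the other new bond. In the calculation, the share of its change in bond order that C7-O4 has made at the transition state of the difluoromethyl member, 29%, is smaller than that at the transition state of the oxazol-2-yl member, 38%. Within the difluoromethyl member, at the transition state of the difluoromethyl member, C7-O4 is less advanced than C2-C1. How evenly do the two bonds change? The synchronicity at the transition state of the oxazol-2-yl member, 0.89, is larger than that at the transition state of the difluoromethyl member, 0.75.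

Where does the step end? The reaction energy in electronic energy between the separate, relaxed molecules of the two sides at ωB97M-V/def2-TZVP//B3LYP-D3(BJ)/def2-SVP in the gas phase for the difluoromethyl member, -35.2 kcal/mol, is lower than that for the oxazol-2-yl member, -29.5 kcal/mol. Finally, the calculation repeats the barriers at the level of the geometries: the barrier in electronic energy above the separated molecules at B3LYP-D3(BJ)/def2-SVP in the gas phase for the difluoromethyl member, 10.5 kcal/mol, is lower than that for the oxazol-2-yl member, 15.2 kcal/mol.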